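`Clc1cccc(/[CH:4]=[CH:3]/[O:8][CH2:9][CH:5]=[CH2:2])c1`

I start with the ring of atoms in which the bonds change: C4, C3, O8, C9, C5, C2. In the reactant `Clc1cccc(/[CH:4]=[CH:3]/[O:8][CH2:9][CH:5]=[CH2:2])c1` these six atoms stand as an open chain. C4 carries the chlorophenyl group and is doubly bonded to C3. C3 is bonded to O8, O8 to the methylene C9, C9 to C5, and C5 is doubly bonded to the terminal C2.

I fix the bond changes now. C4-C2 forms. O8-C9 breaks. C3-O8 rises to a double bond, and so the aldehyde appears. C9-C5 rises to a double bond. C4-C3 drops to a single bond. C5-C2 drops to a single bond. The product is `Clc1cccc([C@H:4]([CH2:2][CH:5]=[CH2:9])[CH:3]=[O:8])c1`, with C4 now a stereocentre that bears the aryl group, the aldehyde carbon C3 and the allyl chain through C2.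

At the saddle point the reacting atoms form a ring of six atoms, and its shape is a boat. The saddle point and both minima were optimised at B3LYP-D3(BJ)/def2-SVP. Every other level named below is a single point on those geometries.

How high is the barrier, and how does the number differ from level to level? I need a convention before any energy: what follows is electronic energy at B3LYP-D3(BJ)/def2-SVP in the gas phase wherever nothing else is named, with each barrier counted from the reactant at its lowest located minimum.

I take the shifts one level at a time. To begin, going from B3LYP-D3(BJ)/def2-SVP to M06-2X/6-31G(d)//B3LYP-D3(BJ)/def2-SVP, in electronic energy in the gas phase, raises the barrier, counted from the reactant at its lowest located minimum, by 8.1 kcal/mol. With the other basis set, going from B3LYP-D3(BJ)/def2-SVP to M06-2X/def2-TZVP//B3LYP-D3(BJ)/def2-SVP, in electronic energy in the gas phase, raises the barrier, counted from the reactant at its lowest located minimum, by 7.7 kcal/mol. Next, going from B3LYP-D3(BJ)/def2-SVP to PBE0-D3(BJ)/def2-TZVP//B3LYP-D3(BJ)/def2-SVP, in electronic energy in the gas phase, raises the barrier, counted from the reactant at its lowest located minimum, by 1.9 kcal/mol. Then, going from B3LYP-D3(BJ)/def2-SVP to ωB97X-D/def2-SVP//B3LYP-D3(BJ)/def2-SVP, in electronic energy in the gas phase, raises the barrier, counted from the reactant at its lowest located minimum, by 7.6 kcal/mol. To finish the round, going from B3LYP-D3(BJ)/def2-SVP to ωB97X-D/def2-TZVP//B3LYP-D3(BJ)/def2-SVP, in electronic energy in the gas phase, raises the barrier, counted from the reactant at its lowest located minimum, by 6.0 kcal/mol.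

Now the reaction energies, in the same order. At the geometry's own level I find a reaction energy in electronic energy between the separate, relaxed molecules of the two sides at B3LYP-D3(BJ)/def2-SVP in the gas phase that comes to -13.6 kcal/mol. The single points yield a reaction energy in electronic energy between the separate, relaxed molecules of the two sides at M06-2X/6-31G(d)//B3LYP-D3(BJ)/def2-SVP in the gas phase that comes to -13.6 kcal/mol. Beside it stands a reaction energy in electronic energy between the separate, relaxed molecules of the two sides at M06-2X/def2-TZVP//B3LYP-D3(BJ)/def2-SVP in the gas phase that comes to -12.9 kcal/mol. Then comes a reaction energy in electronic energy between the separate, relaxed molecules of the two sides at PBE0-D3(BJ)/def2-TZVP//B3LYP-D3(BJ)/def2-SVP in the gas phase that comes to -14.6 kcal/mol. The two remaining levels have a reaction energy in electronic energy between the separate, relaxed molecules of the two sides at ωB97X-D/def2-SVP//B3LYP-D3(BJ)/def2-SVP in the gas phase that comes to -16.2 kcal/mol and a reaction energy in electronic energy between the separate, relaxed molecules of the two sides at ωB97X-D/def2-TZVP//B3LYP-D3(BJ)/def2-SVP in the gas phase that comes to -16.1 kcal/mol.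

What remains is the barrier itself at each level. In the calculation, the barrier in electronic energy above the reactant at its lowest located minimum in the gas phase, always with the saddle point and the minima on both sides as optimised at B3LYP-D3(BJ)/def2-SVP, comes to 29.5 kcal/mol at B3LYP-D3(BJ)/def2-SVP, 37.6 kcal/mol at M06-2X/6-31G(d), 37.2 kcal/mol at M06-2X/def2-TZVP, 31.4 kcal/mol at PBE0-D3(BJ)/def2-TZVP, 37.1 kcal/mol at ωB97X-D/def2-SVP and 35.5 kcal/mol at ωB97X-D/def2-TZVP.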